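`CCOC(=O)[C:2]1=[CH:5][CH2:7][S:6](=O)(=O)[CH2:8][CH:1]=[CH:4]1`

You start with the bonds C7-S6 and C8-S6 in this reaction: `CCOC(=O)[C:2]1=[CH:5][CH2:7][S:6](=O)(=O)[CH2:8][CH:1]=[CH:4]1>>CCOC(=O)/[C:2]([CH:5]=[CH2:7])=[CH:4]/[CH:1]=[CH2:8].O=[S:6]=O`. The step drawn here, read from left to right, is a cheletropic loss of sulfur dioxide from a 2,7-dihydrothiepine 1,1-dioxide to a hexa-1,3,5-triene whose middle double bond is cis along the chain. What does the reactant look like? It is a seven-membered ring of C2, C5, C7, S6, C8, C1 and C4. S6 carries two oxygens and is bonded to two methylene carbons, C7 and C8. C2 carries the ethyl ester group and has a double bond to C5, C1 has the other ring double bond to C4, and a single bond joins C4 to C2. What has to go? Both C7-S6 and C8-S6 break, and S6 leaves with its two oxygens as sulfur dioxide, `O=S=O`. What has to be made among the carbons? C7-C5, C2-C4 and C1-C8 each rise to a double bond, and C5-C2 and C4-C1 each drop to a single bond. What you hold then is the open chain `[CH2:8]=[CH:1]/[CH:4]=[C:2](\[CH:5]=[CH2:7])C(=O)OCC`, with methylene ends at C7 and C8, and with C2 bearing the ester group and its new double bond to C4. Counted from the reactant at its lowest located minimum: electronic energies, gas phase, geometries from B3LYP-D3(BJ)/def2-SVP throughout. From B3LYP-D3(BJ)/def2-SVP to B3LYP-D3(BJ)/def2-TZVP this step's barrier goes from 20.5 kcal/mol to 25.5 kcal/mol: by +5.0 kcal/mol. For that change the class's median is +4.9 kcal/mol over 109 steps computed alike; eight of ten lie between +4.3 kcal/mol and +5.3 kcal/mol; this step lies inside that span. The barrier at B3LYP-D3(BJ)/def2-TZVP of a next step computed alike is estimated by its barrier at B3LYP-D3(BJ)/def2-SVP with the class's median added, give or take 0.6 kcal/mol: of the steps counted, eight of ten or more bear that out. This step's own barriers, 20.5 kcal/mol at B3LYP-D3(BJ)/def2-SVP and 25.5 kcal/mol at B3LYP-D3(BJ)/def2-TZVP, differ by 5.0 kcal/mol; with the median added the sum reads 25.4 kcal/mol and misses by 0.1 kcal/mol: within the allowance. This step belongs to the 109 steps counted. On the same geometries the more reliable ωB97M-V/def2-TZVP gives this step a barrier of 37.5 kcal/mol.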